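The bonds to be made in `CC[C:3]#[N+:2][CH2-:6].c1ccc([C:7]#[CH:8])nc1>>CC[C:3]1=[N:2][CH2:6][CH:8]=[C:7]1c1ccccn1` are C3-C7 and C6-C8. As drawn, from left to right, this step is a 1,3-dipolar cycloaddition of a nitrile ylide to an alkyne. Partner A is `[CH2-:6][N+:2]#[C:3]CC`, which bears N2, C3 and C6, and partner B is `[CH:8]#[C:7]c1ccccn1`, which bears C7 and C8. In partner A, N2 stands between C3 and C6, with the formal positive charge on N2 and the formal negative charge on C6. C3 carries an ethyl group, and C6 is a methylene end. In partner B, C7 carries a pyridine ring and C8 a single hydrogen. C7-C8 is drawn triple in partner B and double in the product, and N2-C3 is drawn triple in partner A and double in the product. The formal charges on N2 and C6 are gone in the product as drawn. The new ring of the product has five members, one of them nitrogen.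

Several matters are open. Do the two new bonds arise over one saddle point, or does an intermediate lie between them? How long are the two contacts at the top of the path? Does charge pass between the partners, and in which direction? What does it cost to bend each partner, and how high is the climb?

In the calculation, the path has a single stage. The motion across the saddle point has a single imaginary frequency of 286i cm-1. The optimised saddle point shows lengths of 2.48 Å for C3-C7 and 2.54 Å for C6-C8 at the transition state. The structure at the far end of the path has a C3-C7 distance of 1.50 Å at the product end of the path and a C6-C8 distance of 1.50 Å.

The bond orders are of Wiberg's kind, in the IAO basis and the charges are IAO charges, at B3LYP-D3(BJ)/def2-SVP. How far has each new bond come at the saddle point? C3-C7 has made 15% of its change in bond order at the transition state, and C6-C8 has made 19% of its change in bond order. Among the bonds already present, the same structure has a C7-C8 bond order of 2.62 and a C6-N2 bond order of 1.44. Where between the two ends does this structure lie? The saddle point is early. Which partner gives up electrons on the way there? Partner A has given up 0.15 e of charge at the transition state, and partner B has taken up 0.15 e of charge at the transition state.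

The energies come next, and the level is ωB97X-D/def2-TZVP//B3LYP-D3(BJ)/def2-SVP in the gas phase, the energies are given in free energy (low modes after Grimme, 1 atm) and a barrier is counted from the complex of the two partners, unless something else is named. What does the bending of each partner cost? The electronic distortion energy of partner B at B3LYP-D3(BJ)/def2-SVP in the gas phase, 5.5 kcal/mol, is smaller than that of partner A, 8.5 kcal/mol. The two distorted partners meet with an electronic interaction energy of -12.4 kcal/mol between the two distorted partners at the transition state at B3LYP-D3(BJ)/def2-SVP in the gas phase. For the climb to the saddle point, the calculation gives an 11.8 kcal/mol barrier in free energy (low modes after Grimme, 1 atm) above the complex of the two partners at ωB97X-D/def2-TZVP//B3LYP-D3(BJ)/def2-SVP in the gas phase. Where does the step end? The path closes with a -85.3 kcal/mol reaction energy in free energy (low modes after Grimme, 1 atm) between the minima at the two ends of the path at ωB97X-D/def2-TZVP//B3LYP-D3(BJ)/def2-SVP in the gas phase.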